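`O=[C:2]=[C:1](Cl)Cl.C[Si](C)(C)[C:3]#[C:7]C(F)(F)F`

Notes to self on this one. Bonds to make: C1-C3 and C2-C7, in `O=[C:2]=[C:1](Cl)Cl.C[Si](C)(C)[C:3]#[C:7]C(F)(F)F>>C[Si](C)(C)[C:3]1=[C:7](C(F)(F)F)[C:2](=O)[C:1]1(Cl)Cl`. The step drawn here, read from left to right, is a [2+2] cycloaddition of a ketene with an alkyne to a cyclobutenone.

Reading the labels off the structures: in the ketene `O=[C:2]=[C:1](Cl)Cl`, C1 carries the two chlorines and C2 carries the oxygen. In the alkyne `C[Si](C)(C)[C:3]#[C:7]C(F)(F)F`, C3 carries the trimethylsilyl group and C7 the trifluoromethyl group. C1-C3 forms between the carbon with the chlorines and the carbon with the silicon, and C2-C7 forms between the carbon with the oxygen and the carbon with the trifluoromethyl group. Nothing is drawn as breaking outright. C1-C2 drops to a single bond, and C7-C3, triple in the alkyne, is a double bond in the ring. The product `C[Si](C)(C)[C:3]1=[C:7](C(F)(F)F)[C:2](=O)[C:1]1(Cl)Cl` has a four-membered ring of C1, C2, C7 and C3, with the oxygen still on C2 and both chlorines still on C1.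

The saddle point and the minima on both sides of it were optimised at B3LYP-D3(BJ)/def2-SVP, and every other level here is a single point on those geometries. Open questions for later me: how high is the barrier at the geometry's own level, what do the other two levels give for it, and how far does each stand from that first number? And the reaction energy at each level?

The setting, unless another is named: electronic energy, B3LYP-D3(BJ)/def2-SVP, the gas phase, with a barrier measured from the complex of the two partners. Starting from the geometry's own level, the calculation finds a barrier of 17.9 kcal/mol above the complex of the two partners, in electronic energy at B3LYP-D3(BJ)/def2-SVP in the gas phase. The first single point gives a barrier of 14.9 kcal/mol above the complex of the two partners, in electronic energy at PBE0-D3(BJ)/def2-TZVP//B3LYP-D3(BJ)/def2-SVP in the gas phase. The second single point gives a barrier of 21.3 kcal/mol above the complex of the two partners, in electronic energy at ωB97X-D/def2-TZVP//B3LYP-D3(BJ)/def2-SVP in the gas phase.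

Now the reaction energy, with the levels in the same order. The geometry's own level has a reaction energy that comes to -47.9 kcal/mol between the minima at the two ends of the path, in electronic energy at B3LYP-D3(BJ)/def2-SVP in the gas phase. The first single point has a reaction energy that comes to -51.5 kcal/mol between the minima at the two ends of the path, in electronic energy at PBE0-D3(BJ)/def2-TZVP//B3LYP-D3(BJ)/def2-SVP in the gas phase. The second single point has a reaction energy that comes to -47.0 kcal/mol between the minima at the two ends of the path, in electronic energy at ωB97X-D/def2-TZVP//B3LYP-D3(BJ)/def2-SVP in the gas phase.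

Last, the barrier once more, each single point set against the geometry's own level. Taking the same order, in electronic energy in the gas phase, the change from B3LYP-D3(BJ)/def2-SVP to PBE0-D3(BJ)/def2-TZVP//B3LYP-D3(BJ)/def2-SVP lowers the barrier, counted from the complex of the two partners, by 3.0 kcal/mol. And for the remaining single point, in electronic energy in the gas phase, the change from B3LYP-D3(BJ)/def2-SVP to ωB97X-D/def2-TZVP//B3LYP-D3(BJ)/def2-SVP raises the barrier, counted from the complex of the two partners, by 3.4 kcal/mol.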